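`N#CC[N:6]=[N+:7]=[N-:8].C/[CH:9]=[CH:3]/C#N>>C[C@@H:9]1[N:6](CC#N)[N:7]=[N:8][C@H:3]1C#N`

`N#CC[N:6]=[N+:7]=[N-:8].C/[CH:9]=[CH:3]/C>>C[C@H:9]1[N:6](CC#N)[N:7]=[N:8][C@@H:3]1C`

The two reactions shown share their class: either one, taken from left to right as drawn, is a 1,3-dipolar cycloaddition of an azide to an alkene.

One group separates the two drawings: the substituent on C3 is a cyano group in the cyano member and a methyl group in the methyl member. On the left-hand side of each reaction stand two molecules. One is the same organic azide, a nitrogen chain N6, N7, N8 with a cyanomethyl group on N6, drawn with a positive charge on N7 and a negative charge on N8. The other is an alkene whose double bond runs between C9 and C3, with a methyl group on C9. On the right-hand side stands one molecule, a five-membered ring of N6, N7, N8, C3 and C9 that carries no formal charges. In both members the right-hand side has two bonds that the left-hand side lacks: N6-C9 and N8-C3. Two double bonds are gone: C9-C3 drops to a single bond, and N6-N7 drops to a single bond. The changed group sits directly on an atom whose bonds change: on the left-hand side on an alkene carbon, on the right-hand side on the ring carbon bonded to N8 and C9.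

The four numbers rest on the structures optimised at B3LYP-D3(BJ)/def2-SVP; right-hand side less left-hand side, taken between the separate, relaxed molecules of the two sides: that is either member's reaction energy; gas phase and electronic energy are common to the four reaction energies; reaction energies are ranked with their signs, the more negative being the lower, and not ranked at 1.0 kcal/mol or less apart.

The reaction energies at B3LYP/def2-SVP are -16.5 kcal/mol (the cyano member) and -25.5 kcal/mol (the methyl member): the methyl member is lower in reaction energy by 9.0 kcal/mol.

The cyano member has a reaction energy of -23.4 kcal/mol at B3LYP-D3(BJ)/def2-SVP, the methyl member one of -32.5 kcal/mol, so that the methyl member lies 9.1 kcal/mol lower.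

On paper, the methyl member's reaction forwards and the cyano member's backwards add up to an exchange, whose energy is the methyl member's reaction energy less the cyano member's.

Between B3LYP/def2-SVP and B3LYP-D3(BJ)/def2-SVP the shifts in reaction energy are -6.9 kcal/mol for the cyano member, -7.0 kcal/mol for the methyl member; that takes the difference from -9.0 kcal/mol to -9.1 kcal/mol: a change of 0.1 kcal/mol.

The count for this class covers 490 pairs built from 505 reactions: the median shift of a reaction energy is 7.2 kcal/mol in size, the median change of a difference 0.7 kcal/mol; eight in ten differences change by 1.2 kcal/mol or less; a lower member is named at B3LYP/def2-SVP in 353 pairs; at B3LYP-D3(BJ)/def2-SVP that member stays lower in 310, gives way in none, and the call is too close in 43; this pair was itself counted.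

If the pair is a new one of this class, estimate the difference at B3LYP-D3(BJ)/def2-SVP by the one at B3LYP/def2-SVP; eight times out of ten the two lie within 1.2 kcal/mol; in 310 of the 353 ranked pairs the lower member stays the same; for a single reaction energy the median shift is 7.2 kcal/mol, two times the difference's 0.7 kcal/mol or more; the 1.2 kcal/mol reflects how the differences scatter, not how accurate either level is.

In this pair the difference changes by 0.1 kcal/mol, within the rule's 1.2 kcal/mol; and the methyl member keeps the lower reaction energy from B3LYP/def2-SVP to B3LYP-D3(BJ)/def2-SVP.

How often such an estimate holds was counted on some computed cases of the class; for further cases it may hold less often.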